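Student: My notes quote several barriers for one and the same saddle point, so which number is "the barrier"?

Tutor: Let us begin with the drawing, `CC[N:6]=[N+:2]=[N-:7].CN(c1ccccc1)[C:3]#[N:1]>>CC[n:6]1[n:2][n:7][n:1][c:3]1N(C)c1ccccc1`. In the azide, the ethyl group sits on N6, N6 is bonded to N2, and N2 is bonded to the end atom N7. In the other molecule, C3 is attached to a nitrogen bearing a methyl group and a phenyl ring, and C3 is triple-bonded to N1. Neither N7 nor N1 carries a substituent. Two bonds form, N6-C3 and N7-N1, and the product holds a ring of five atoms. As drawn, from left to right, this step is a 1,3-dipolar cycloaddition of an organic azide to a cyano group.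

Two questions are open. How high is the saddle point on the way to that ring? And how does the quoted height depend on the kind of energy and on the method?

We need a starting convention: here the level is ωB97M-V/def2-TZVP//B3LYP-D3(BJ)/def2-SVP in the gas phase, energies are told in electronic energy and a barrier is measured from the separated molecules, save where something else is named. On that footing, the calculation assigns the step a barrier of 25.2 kcal/mol above the separated molecules, in electronic energy at ωB97M-V/def2-TZVP//B3LYP-D3(BJ)/def2-SVP in the gas phase.

Now walk through the kinds of energy, one at a time. Next comes a barrier of 25.8 kcal/mol above the separated molecules, in electronic energy with zero-point energy at ωB97M-V/def2-TZVP//B3LYP-D3(BJ)/def2-SVP in the gas phase. The step after that brings us to a barrier of 25.4 kcal/mol above the separated molecules, in enthalpy at ωB97M-V/def2-TZVP//B3LYP-D3(BJ)/def2-SVP in the gas phase. Moving on to the free energies, we meet a barrier of 38.7 kcal/mol above the separated molecules, in free energy (harmonic, 1 atm) at ωB97M-V/def2-TZVP//B3LYP-D3(BJ)/def2-SVP in the gas phase. A different treatment of the low modes gives a barrier of 39.5 kcal/mol above the separated molecules, in free energy (low modes after Grimme, 1 atm) at ωB97M-V/def2-TZVP//B3LYP-D3(BJ)/def2-SVP in the gas phase.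

One choice remains. The standard state is the reference concentration at which every dissolved species is counted when a free energy is quoted. With that reference, the step has a barrier of 36.8 kcal/mol above the separated molecules, in free energy (harmonic, 1 M) at ωB97M-V/def2-TZVP//B3LYP-D3(BJ)/def2-SVP in the gas phase. Combining it with the other low-mode treatment gives a barrier of 37.6 kcal/mol above the separated molecules, in free energy (low modes after Grimme, 1 M) at ωB97M-V/def2-TZVP//B3LYP-D3(BJ)/def2-SVP in the gas phase.

Now keep the structures as they are and change the method. Level after level on the same structures (the saddle point and the minima on both sides, from B3LYP-D3(BJ)/def2-SVP), the barrier in electronic energy above the separated molecules in the gas phase reads 19.7 kcal/mol at B3LYP-D3(BJ)/def2-SVP, 27.4 kcal/mol at B3LYP/6-31G(d), 23.5 kcal/mol at PBE0-D3(BJ)/def2-TZVP, 27.8 kcal/mol at ωB97X-D/def2-TZVP and 25.2 kcal/mol at ωB97M-V/def2-TZVP.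

Each of these can also be set beside the level that supplied the geometry. Set against B3LYP-D3(BJ)/def2-SVP, B3LYP/6-31G(d)//B3LYP-D3(BJ)/def2-SVP raises the barrier, counted from the separated molecules, by 7.7 kcal/mol; both barriers are in electronic energy in the gas phase. Next, set against B3LYP-D3(BJ)/def2-SVP, PBE0-D3(BJ)/def2-TZVP//B3LYP-D3(BJ)/def2-SVP raises the barrier, counted from the separated molecules, by 3.8 kcal/mol; both barriers are in electronic energy in the gas phase. Finally, set against B3LYP-D3(BJ)/def2-SVP, ωB97X-D/def2-TZVP//B3LYP-D3(BJ)/def2-SVP raises the barrier, counted from the separated molecules, by 8.1 kcal/mol; both barriers are in electronic energy in the gas phase.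

That leaves the far side of the saddle point, where the ring stands closed. The path has a reaction energy of -26.3 kcal/mol between the minima at the two ends of the path, in electronic energy at B3LYP-D3(BJ)/def2-SVP in the gas phase. The calculation also gives a reaction energy of -29.2 kcal/mol between the minima at the two ends of the path, in electronic energy at ωB97M-V/def2-TZVP//B3LYP-D3(BJ)/def2-SVP in the gas phase.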